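In `C[C:3](=[CH2:8])[CH-:2][N+:9](CC#N)=[CH2:1]>>C[C:3]1=[CH:2][N:9](CC#N)[CH2:1][CH2:8]1`, the left-hand molecule carries a methyl group on C3 and a cyanomethyl group on N9, with a formal negative charge on C2 and a formal positive charge on N9. As drawn, from left to right, this step is a 1,5-electrocyclisation of a C-vinyl azomethine ylide. The reactant has an open chain of five atoms, running C1, N9, C2, C3, C8 in that order. Its two ends, C1 and C8, are bare methylene ends, each with two hydrogens and no substituent. As drawn, C1 is double-bonded to N9 and C8 is double-bonded to C3. The product is a neutral five-membered ring with one nitrogen in it and one carbon-carbon double bond. One bond is new on the product side: C1-C8 forms, joining the two methylene ends. No bond is lost outright. N9-C1 drops to a single bond, C3-C8 drops to a single bond, and C2-C3 rises to a double bond. Both formal charges are gone on the product side. Everything here is at B3LYP-D3(BJ)/def2-SVP in the gas phase, the geometries and harmonic frequencies too; throughout this class one molecule becomes another; each reaction energy is the difference between the reactant and the product, each at its lowest located minimum: what the product side has, less what the reactant side has. This step has an electronic reaction energy of -43.8 kcal/mol; with zero-point energy it stands at -41.8 kcal/mol: a correction of +2.0 kcal/mol. Every vibration keeps some energy even at absolute zero, its zero-point energy; the number of molecules stays the same, so no free motion is traded for vibration: the correction comes from vibrations that have grown stiffer or softer. Whatever the class, over 14,077 computed steps in which one molecule becomes another, the largest with 26 non-hydrogen atoms, 0.0 kcal/mol is the median correction, and from -0.9 kcal/mol to +1.8 kcal/mol lie four in five; so a step of no known class is estimated by its electronic reaction energy unchanged, with 1.8 kcal/mol as the margin. In this class by itself 124 steps are counted: a median correction of +2.1 kcal/mol, with four in five from +1.8 kcal/mol to +2.5 kcal/mol; this step lies inside that range. To estimate the reaction energy with zero-point energy of a further step of this class, add 2.1 kcal/mol to its electronic reaction energy and allow 0.4 kcal/mol, that range's farthest reach from its median; the two margins come from how far the corrections scatter; the error of the level itself is in neither. On this step the coarser rule adds nothing: -43.8 kcal/mol against -41.8 kcal/mol computed, 2.0 kcal/mol apart, outside the coarser rule's margin of 1.8 kcal/mol. The class's rule on this step: -43.8 kcal/mol plus 2.1 kcal/mol gives -41.7 kcal/mol, 0.1 kcal/mol from the computed -41.8 kcal/mol, inside the class's margin of 0.4 kcal/mol; the nearer estimate is the class's.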